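In `CCOC(=O)c1c[c:9]([O:7][CH2:1][CH:3]=[CH2:2])[cH:11][cH:8][cH:5]1>>CCOC(=O)C1=C[C:9](=[O:7])[C@H:11]([CH2:2][CH:3]=[CH2:1])[CH:8]=[CH:5]1`, the bond C11-C2 has to form and the bond O7-C1 has to break.

As drawn, from left to right, this step is a Claisen-type [3,3]-sigmatropic rearrangement of an allyl vinyl or allyl aryl ether, sulfide or amine.

Where do these atoms stand in the drawing? The allyl chain hangs on O7, and O7 stands on the ring carbon C9. C2 is the terminal carbon of that chain, and C11 is a ring carbon bonded to C9. The ester group stands on a ring carbon next to C5 and stays there.

What else changes between the two drawings? C9-O7 rises to a double bond, C1-C3 rises to a double bond, and C3-C2 drops to a single bond. In the carbon ring, C11-C9 and C11-C8 drop to single bonds and C8-C5 rises to a double bond. That ring stays six-membered, and C11 now bears a hydrogen and the allyl chain.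

What lies between the two ends? The saddle point and the minima on both sides were optimised at B3LYP-D3(BJ)/def2-SVP in the gas phase, and every other level here is a single point on those structures. At the saddle point, O7, C1, C3, C2, C11 and C9 form a six-membered ring in a boat shape, and C8-C5 lies outside it.

How far does the barrier differ from level to level? For the energies, the level is B3LYP-D3(BJ)/def2-SVP in the gas phase, the energies are given in electronic energy and a barrier is counted from the reactant at its lowest located minimum, unless something else is named.

The first single point changes the basis set alone: with B3LYP-D3(BJ)/def2-SVP as the reference, B3LYP-D3(BJ)/6-31G(d)//B3LYP-D3(BJ)/def2-SVP gives a barrier, counted from the reactant at its lowest located minimum, that is 1.6 kcal/mol lower, in electronic energy in the gas phase. The next keeps that basis set and changes the functional: with B3LYP-D3(BJ)/def2-SVP as the reference, M06-2X/6-31G(d)//B3LYP-D3(BJ)/def2-SVP gives a barrier, counted from the reactant at its lowest located minimum, that is 8.9 kcal/mol higher, in electronic energy in the gas phase. Another functional and another basis set come in with the third: with B3LYP-D3(BJ)/def2-SVP as the reference, ωB97M-V/def2-TZVP//B3LYP-D3(BJ)/def2-SVP gives a barrier, counted from the reactant at its lowest located minimum, that is 6.9 kcal/mol higher, in electronic energy in the gas phase.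

Two single points remain, both with one further functional and each with its own basis set. On the first of them, with B3LYP-D3(BJ)/def2-SVP as the reference, ωB97X-D/6-311+G(d,p)//B3LYP-D3(BJ)/def2-SVP gives a barrier, counted from the reactant at its lowest located minimum, that is 4.9 kcal/mol higher, in electronic energy in the gas phase. On the other, with B3LYP-D3(BJ)/def2-SVP as the reference, ωB97X-D/def2-TZVP//B3LYP-D3(BJ)/def2-SVP gives a barrier, counted from the reactant at its lowest located minimum, that is 6.4 kcal/mol higher, in electronic energy in the gas phase.

What, then, are the barriers themselves? In the calculation, one set of structures, the saddle point and the minima on both sides as optimised at B3LYP-D3(BJ)/def2-SVP, gives a barrier in electronic energy above the reactant at its lowest located minimum in the gas phase of 39.4 kcal/mol at B3LYP-D3(BJ)/def2-SVP, 37.8 kcal/mol at B3LYP-D3(BJ)/6-31G(d), 48.3 kcal/mol at M06-2X/6-31G(d), 46.3 kcal/mol at ωB97M-V/def2-TZVP, 44.3 kcal/mol at ωB97X-D/6-311+G(d,p) and 45.8 kcal/mol at ωB97X-D/def2-TZVP.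

And what separates the two ends of the step? The calculation assigns the step a reaction energy that comes to 13.1 kcal/mol in electronic energy between the reactant and the product, each at its lowest located minimum at B3LYP-D3(BJ)/def2-SVP in the gas phase. Beside it stands a reaction energy that comes to 12.2 kcal/mol in electronic energy between the reactant and the product, each at its lowest located minimum at B3LYP-D3(BJ)/6-31G(d)//B3LYP-D3(BJ)/def2-SVP in the gas phase. Next comes a reaction energy that comes to 14.5 kcal/mol in electronic energy between the reactant and the product, each at its lowest located minimum at M06-2X/6-31G(d)//B3LYP-D3(BJ)/def2-SVP in the gas phase, and then a reaction energy that comes to 11.6 kcal/mol in electronic energy between the reactant and the product, each at its lowest located minimum at ωB97M-V/def2-TZVP//B3LYP-D3(BJ)/def2-SVP in the gas phase. The two remaining single points give a reaction energy that comes to 9.6 kcal/mol in electronic energy between the reactant and the product, each at its lowest located minimum at ωB97X-D/6-311+G(d,p)//B3LYP-D3(BJ)/def2-SVP in the gas phase and a reaction energy that comes to 11.1 kcal/mol in electronic energy between the reactant and the product, each at its lowest located minimum at ωB97X-D/def2-TZVP//B3LYP-D3(BJ)/def2-SVP in the gas phase.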